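Exam question: trace this step from its structures along its path to the barrier and the reaction energy.

One reactant, `[CH2:2]=[N+:8]1CCC(=O)[N-:7]1`, is a five-membered ring that holds two neighbouring nitrogens and a carbonyl group. In the labelled reaction further on, N8 carries the formal positive charge and a double bond to the methylene carbon C2, and N7 carries the formal negative charge and stands next to the carbonyl carbon of the ring. The other reactant, `[CH2:5]=[CH:4]N(C)C(C)=O`, is an alkene. Its C4 bears a nitrogen with a methyl group and an acetyl group, and C5 is the methylene end. The reaction as drawn is `O=C1CC[N+:8](=[CH2:2])[N-:7]1.CC(=O)N(C)[CH:4]=[CH2:5]>>CC(=O)N(C)[C@@H:4]1[CH2:2][N:8]2CCC(=O)[N:7]2[CH2:5]1`. Two bonds form, C2-C4 and N7-C5. C2-N8 drops to a single bond, and C4-C5 drops to a single bond. The charges on N7 and N8 are gone in the drawn product, `CC(=O)N(C)[C@@H:4]1[CH2:2][N:8]2CCC(=O)[N:7]2[CH2:5]1`. That molecule has two five-membered rings, and they share a nitrogen-nitrogen bond. The nitrogen with its methyl and acetyl groups stays on C4. The step drawn here, read from left to right, is a 1,3-dipolar cycloaddition of an azomethine imine to an alkene.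

What stays open is how high the path climbs, where its transition state lies and how far the forming bonds have come there. The setting, unless another is named: electronic energy, B3LYP-D3(BJ)/def2-SVP, the gas phase, with a barrier measured from the complex of the two partners. By bond order is meant the Wiberg bond order in the IAO basis.

The atoms to watch are C2 and C4 on one side and N7 and C5 on the other: once 1% of the stretch of the path in which the bonds change lies behind, the electronic energy at B3LYP-D3(BJ)/def2-SVP in the gas phase has come to 13.5 kcal/mol above the complex of the two partners; C2-C4 measures 2.74 Å (bond order 0.05), N7-C5 measures 2.64 Å (0.05).

Where does the transition state lie? 50% of the stretch of the path in which the bonds change lies before the transition state. How high is it? The climb comes out as a 25.3 kcal/mol barrier in electronic energy above the complex of the two partners at B3LYP-D3(BJ)/def2-SVP in the gas phase; beside it stands a 26.1 kcal/mol barrier in electronic energy above the complex of the two partners at ωB97M-V/def2-TZVP//B3LYP-D3(BJ)/def2-SVP in the gas phase. How far have the two forming bonds come at the transition state? At the transition state the two forming bonds stand, on average, at 41% of their change in bond order; under 40% counts as early and over 60% as late, so it is central; the per cent of the stretch measures something else, the place on the way. In the calculation, the path has a single stage.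

How do C2-C4 and N7-C5 stand beyond the transition state? Once 76% of the stretch of the path in which the bonds change lies behind, the electronic energy at B3LYP-D3(BJ)/def2-SVP in the gas phase has come to 12.5 kcal/mol above the complex of the two partners; C2-C4 measures 1.76 Å (bond order 0.82), N7-C5 measures 1.89 Å (0.70). The point at 76% of that stretch is not the path's end: its energy stands 31.8 kcal/mol above the minimum at the product end of the path. The calculation gives a -19.3 kcal/mol reaction energy in electronic energy between the minima at the two ends of the path at B3LYP-D3(BJ)/def2-SVP in the gas phase.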